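`[CH:3]#[N+:5][CH2-:6].COC(=O)OC[C:4]#[CH:1]>>COC(=O)OC[C:4]1=[CH:1][CH:3]=[N:5][CH2:6]1`

`c1ccc([C:3]#[N+:5][CH2-:6])cc1.COC(=O)OC[C:4]#[CH:1]>>COC(=O)OC[C:4]1=[CH:1][C:3](c2ccccc2)=[N:5][CH2:6]1`

As drawn, from left to right, either reaction is a 1,3-dipolar cycloaddition of a nitrile ylide to an alkyne.

A single group separates the two reactions: C3 of the nitrile ylide carries a hydrogen atom in the hydrogen member and a phenyl ring in the phenyl member. That group stands directly on a reacting atom, as C3 is one of the two ylide ends that take up a new bond. In each ylide, C3 is joined by a triple bond to N5, which bears the formal positive charge, and N5 is joined to C6, a methylene carbon with the formal negative charge. The alkyne partner is the same molecule in both members: a methyl carbonate whose second ester oxygen is joined to a methylene group on C4, with C4 joined by a triple bond to C1, a terminal carbon bearing a hydrogen atom. Two bonds form in either reaction: C3-C1 joins the carbon end of the nitrile unit to the terminal alkyne carbon, and C6-C4 joins the methylene end of the ylide to the substituted alkyne carbon. No bond breaks. C1-C4 drops to a double bond, and the triple bond of the ylide appears in the product as a carbon-nitrogen double bond. Each product is a neutral five-membered ring of four carbons and one nitrogen. Its atoms run C1, C3, N5, C6, C4, with the carbonate side chain on C4 and the varied group on C3, next to the ring nitrogen.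

Every barrier below is an electronic energy in the gas phase; for either member a barrier is the height above the separated molecules; each structure is the one optimised at B3LYP-D3(BJ)/def2-SVP, whatever the level of its energy; at 1.0 kcal/mol or less a gap counts as too close to call.

At B3LYP-D3(BJ)/def2-SVP, the hydrogen member has a barrier of 4.4 kcal/mol and the phenyl member one of 2.9 kcal/mol: the phenyl member has the lower one, by 1.5 kcal/mol.

The hydrogen member comes to a barrier of 5.7 kcal/mol at B3LYP-D3(BJ)/def2-TZVP, the phenyl member to one of 4.4 kcal/mol; the phenyl member's is the lower by 1.3 kcal/mol.

Set against B3LYP-D3(BJ)/def2-SVP, B3LYP-D3(BJ)/def2-TZVP moves the hydrogen member's barrier by +1.3 kcal/mol and the phenyl member's by +1.5 kcal/mol: the gap (the phenyl member's barrier less the hydrogen member's) goes from -1.5 kcal/mol to -1.3 kcal/mol and so moves by 0.2 kcal/mol.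

With 136 pairs of 153 reactions of this class counted, by size, the median move is 1.6 kcal/mol for a barrier and 0.3 kcal/mol for a gap, and eight gaps of ten move by 0.6 kcal/mol or less; among the 99 pairs with a called gap at B3LYP-D3(BJ)/def2-SVP the order is the same at B3LYP-D3(BJ)/def2-TZVP for 87, the other way round for none and too close to call for 12; the count holds this pair too.

If a further pair of this class is in question, the gap at B3LYP-D3(BJ)/def2-SVP stands for the gap at B3LYP-D3(BJ)/def2-TZVP, give or take 0.6 kcal/mol in eight cases of ten; a single barrier is another matter: its median move, 1.6 kcal/mol, is at least twice the gap's, 0.3 kcal/mol; the 0.6 kcal/mol comes from the spread of the gaps' moves and holds nothing of the error of either level.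

Worked on this pair: a move of 0.2 kcal/mol, within the 0.6 kcal/mol that eight of ten keep; and the order stands: the lower barrier is the phenyl member's at B3LYP-D3(BJ)/def2-SVP and at B3LYP-D3(BJ)/def2-TZVP.

How often such an estimate holds was counted on some computed cases of the class; for further cases it may hold less often.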